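`N#C[C@H:3]1[C:5](=O)[CH:9]=[C:6]1c1ccccn1`

A cyano group and a hydrogen sit on C3, a carbonyl oxygen on C5, a hydrogen on C9 and a pyridine ring on C6 in the reaction as drawn: `N#C[C@H:3]1[C:5](=O)[CH:9]=[C:6]1c1ccccn1>>N#C/[CH:3]=[C:6](\c1ccccn1)[CH:9]=[C:5]=O`. As drawn, from left to right, this step is an electrocyclic ring opening of a cyclobutenone to a vinylketene.

The starting material is built on a four-membered carbon ring. Going round it, C3 is joined to C5, C5 to C9, C9 to C6 and C6 back to C3. C5 is the ketone carbon of the ring, and C9 and C6 share the ring's carbon-carbon double bond. C3 is the one stereocentre of the molecule; it stands between the ketone carbon and the carbon that bears the pyridine ring. That ring is attached through the carbon next to its nitrogen. Neither the pyridine ring nor the cyano group takes part in the bonds that change.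

One bond breaks: C5-C3. That opens the four-membered ring. No bond forms between atoms that were apart, and the other three changes are changes of order. C5-C9 rises to a double bond, C6-C3 rises to a double bond, and C9-C6 drops to a single bond.

The product, `N#C/[CH:3]=[C:6](/[CH:9]=[C:5]=O)c1ccccn1`, is an open chain and an isomer of the starting material. New in it are the ketene unit, where C5 bears its oxygen and is double-bonded to C9, and the double bond between C3 and C6. C3 now bears the cyano group and a hydrogen and is no stereocentre any more. As drawn, the cyano group and the pyridine ring on C6 stand on the same side of that new double bond.

Geometries from B3LYP-D3(BJ)/def2-SVP; on them electronic energies in the gas phase, barriers from the minimum at the reactant end of the path. From B3LYP-D3(BJ)/def2-SVP to ωB97M-V/def2-TZVP this step's barrier goes from 17.0 kcal/mol to 21.2 kcal/mol: by +4.2 kcal/mol. The 95 steps of its class computed alike show +4.1 kcal/mol in the median for that change, eight of ten between +2.9 kcal/mol and +5.1 kcal/mol: this step lies inside that span. The barrier at B3LYP-D3(BJ)/def2-SVP with the class's median added came within 1.2 kcal/mol of the barrier at ωB97M-V/def2-TZVP in eight of ten or more of these steps: allow for as much on a next step of the class. This step's own sum, 21.1 kcal/mol, misses its barrier at ωB97M-V/def2-TZVP by 0.1 kcal/mol: within the allowance; with nothing added the two barriers lie 4.2 kcal/mol apart; this step is itself among the 95 steps counted.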